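How high is the barrier for this step? I start from the drawing.

`[Rh+2:5]<-1<-2<-3<-4(<-[c]5([c]1([c]2(C)[c]3([c-]45C)C)C)C)([O:2]C(=[O:4])C(C)(C)C)<-[n:1]1c(-c2[cH:3]c(F)c(Br)cc2)nc2c(c1-c1ccccc1)cc(Cl)cc2>>[Rh+2:5]<-1<-2<-3<-4<-5(<-[O:2]=C(C(C)(C)C)[OH:4])([c:3]6c(-c7[n:1]1c(c1c(ccc(Cl)c1)n7)-c1ccccc1)ccc(c6F)Br)<-[c]1([c]5([c-]2([c]4([c]13C)C)C)C)C`

What happens here is a metalation of an aromatic carbon by rhodium, with the proton passed to a bound carboxylate. Arrows in the drawing mark ligand atoms that lend electrons to the metal, and neighbouring carbons with arrows are held side-on as one unit. Both geometries and energies rest on the neural network potential OrbMol v2. I read the metal first. At the start Rh5 carries pentamethylcyclopentadienyl and pivalate. Only O2 of the pivalate reaches Rh5, and O4 sits free on the same carbon. N1 of the quinazoline lends to Rh5 as well. At the start C3 is within reach of Rh5, a contact that is not drawn. On the aryl ring, C3 lies between the carbon bearing the quinazoline and the carbon bearing fluorine, and bromine sits one carbon further on. By the drawing, Rh5-C3 and H3-O4 form, and C3-H3 breaks. At the finish Rh5, N1, C3 and the two carbons between them form a five-membered ring, and O2 holds Rh5 through a carbon-oxygen double bond, with the former H3 on O4. Opening the carboxylate chelate comes before this step and is not in the barrier. The system is a cation with one charge, taken without a counterion.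

Given the structures, the kind of step and a remark on the starting form, and no number, the forecaster reasoned that the electron-rich pentamethylcyclopentadienyl ring kept the rhodium cationic but not extremely electrophilic, and left so little room that the pivalate sat on O2 alone, with O4 free and basic. It judged that the electron donation of the tert-butyl group made O4 a good proton acceptor. It saw N1 directing the aryl group until C3 touched Rh5, which meant much of the cost of opening the carboxylate and bringing the arene near had been paid in the starting minimum, and it looked for a modest barrier, well below one taken from a chelated carboxylate. It took the fluorine beside C3 to acidify H3 and strengthen the metal-aryl bond, lowering the saddle point and favouring the product, with a small further pull from the bromine. It allowed some strain from the phenyl group pressing against the ring methyls, twisting the five-membered metallacycle, but did not let that dominate. It foresaw a mildly downhill step, as the acid stayed on the metal through its carbonyl oxygen and a strong bond to C3 was gained. It pictured a concerted, fairly late saddle point, with the bond from Rh5 to C3 nearly formed, the bond from C3 to H3 well stretched, and the proton roughly midway to O4.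

Now the calculation, and I follow the atoms first. Rh5-C3 passes from 2.55 Å through 2.23 Å at the top to 2.03 Å. For Rh5-C3 in the transition structure the forecast was 2.19 Å, 0.04 Å too short. C3-H3 moves from 1.09 Å at the outset to 1.29 Å at the top. For C3-H3 in the transition state the forecast stood at 1.33 Å, 0.04 Å too long. H3-O4 is 1.34 Å at the top and 0.98 Å at the finish. At the top the angle C3-H3-O4 comes to 168°, and the angle O2-Rh5-C3 measures 95° at the top. Then I check the other ligands on the metal. Rh5-N1 moves from 2.19 Å at the outset to 2.19 Å at the top and to 2.16 Å at the finish. At the top Rh5-O2 comes to 2.10 Å; it is 2.05 Å at the outset and 2.17 Å at the finish. The angle N1-Rh5-C3 runs from 76° at the top to 78° at the finish.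

Now the energies. OrbMol v2 imitates ωB97M-V/def2-TZVPD, and a small network taught at that level on like steps corrected its electronic energies. Zero-point energy is left out of the electronic energies, while a hydrogen moves in this step. Gas-phase electronic energy is meant, counted from the starting form. The path crosses a saddle point 5.2 kcal/mol above the start. The barrier belongs to a single starting conformer. For the barrier the forecast was 8.0 kcal/mol, 2.8 kcal/mol too high. The end lies 12.0 kcal/mol below the start. On end minus start the forecaster gave -4.0 kcal/mol, which is 8.0 kcal/mol too high. Only this step of the cycle was calculated.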